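Which bonds have to be made and broken in `C/[N:2]=[CH:6]/[C:7](C1OCCO1)=[N+:8]=[N-:3]>>C[n:2]1[cH:6][c:7](C2OCCO2)[n:8][n:3]1`, and what does the calculation say of its barrier?

As drawn, from left to right, this step is a ring closure of an alpha-diazoimine to a 1,2,3-triazole.

One bond has to be made, N2-N3, and no bond has to break outright. N2 is the imine nitrogen, and N3 is the terminal nitrogen of the diazo unit. In the reactant these two atoms share no bond. The open chain runs N2, C6, C7, N8, N3, so the new bond joins the two ends of that chain. Look along the chain as drawn: N2-C6 is a double bond and C6-C7 is a single bond. C7 carries a double bond to N8, and N8-N3 is drawn as a double bond as well. N8 bears the formal plus charge and N3 the formal minus charge, so the molecule is neutral overall.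

Now the substituents. N2 bears a methyl group, C6 bears one hydrogen, and C7 bears a dioxolane. That substituent is a saturated five-membered ring of three carbons and two oxygens, attached through the carbon that lies between the two oxygens. N8 and N3 carry no substituent.

In the ring closure N2-N3 forms. In a drawing with alternating bonds, N2-C6 and C7-N8 each drop to a single bond and C6-C7 gains double-bond character. The new triazole ring has five members, three nitrogens and two carbons. N2 now bears the methyl group and two ring bonds, one of them to N3, and the drawn product carries no formal charges.

Gas phase, electronic energies, barriers from the reactant at its lowest located minimum; the geometries come from B3LYP-D3(BJ)/def2-SVP.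

From B3LYP/def2-SVP to B3LYP-D3(BJ)/def2-SVP this step's barrier goes from 8.9 kcal/mol to 9.2 kcal/mol: by +0.3 kcal/mol.

Eight of ten of the 64 steps of its class computed alike show a move between -1.0 kcal/mol and +0.2 kcal/mol, with a median of -0.6 kcal/mol: this step lies over the upper end of that span.

In eight of ten or more of these steps the class's median, added to the barrier at B3LYP/def2-SVP, gave the barrier at B3LYP-D3(BJ)/def2-SVP to within 0.8 kcal/mol: on a next step of the class computed alike allow for that much.

On this step itself 8.9 kcal/mol with the median added gives 8.3 kcal/mol, 0.9 kcal/mol from the 9.2 kcal/mol at B3LYP-D3(BJ)/def2-SVP: outside that allowance.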